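The bonds to be made and broken carry the atom labels of the reaction `[CH3:1][OH:7].C/[N:3]=[CH:6]/CCc1ccccc1>>[CH2:1]=[O:7].C[NH:3][CH2:6]CCc1ccccc1`. The step drawn here, read from left to right, is an uncatalysed transfer of two hydrogens from an alcohol to an imine. The left side holds two molecules, each drawn without a formal charge. Methanol has C1 bonded to O7, to H1 and to two further hydrogens, and O7 carries H7. The imine has a double bond between N3 and C6; N3 bears a methyl group, and C6 bears one hydrogen and a chain of two methylene groups that ends in a phenyl ring. The right side also holds two neutral molecules: formaldehyde and an amine. H1 passes from C1 to C6: the new H1-C6 bond forms, and the H1-C1 bond is lost. H7 passes from O7 to N3: the new H7-N3 bond forms, and the O7-H7 bond is lost. C1-O7 rises to a double bond, and in formaldehyde C1 bears two hydrogens while O7 bears none. C6-N3 drops to a single bond. In the amine, N3 bears the former H7, the methyl group and C6, and C6 bears the former H1, its original hydrogen and the chain. The geometries come from B3LYP-D3(BJ)/def2-SVP and stay the same at both levels; each reaction energy is taken between the separate, relaxed molecules of the two sides; electronic energies in the gas phase are used throughout. From B3LYP-D3(BJ)/def2-SVP to ωB97M-V/def2-TZVP this step's reaction energy goes from -0.9 kcal/mol to 1.1 kcal/mol; the shift is +2.0 kcal/mol; the reaction energy's sign turns between the two levels. For this class (168 counted steps), shifts run from +0.2 kcal/mol to +2.8 kcal/mol in eight cases of ten, with a median of +1.7 kcal/mol; this step, one of those counted, lies inside that span. As to a further step of the class, add 1.7 kcal/mol to the value at B3LYP-D3(BJ)/def2-SVP, and the result estimates that step's reaction energy at ωB97M-V/def2-TZVP, allowing 1.5 kcal/mol, that span's farthest reach from its median; the margin tells how well the one level can stand in for the other in this class, not how accurate either is. For this step the rule yields -0.9 kcal/mol plus 1.7 kcal/mol, that is 0.8 kcal/mol, against 1.1 kcal/mol at ωB97M-V/def2-TZVP, a gap of 0.3 kcal/mol, inside the margin.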